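`C[C:3](C)([S@@+:2](c1ccc(C#N)cc1)[CH2-:6])[CH3:8]>>N#Cc1ccc([S:2][CH3:6])cc1.C[C:3](C)=[CH2:8]`

`C[C:3](C)([S@@+:2](c1cccc([N+](=O)[O-])c1)[CH2-:6])[CH3:8]>>O=[N+]([O-])c1cccc([S:2][CH3:6])c1.C[C:3](C)=[CH2:8]`

One class holds both reactions shown: taken from left to right as drawn, either one is an alpha',beta elimination of a free sulfonium ylide over five centres, the ylide carbon taking the beta hydrogen, giving an alkene and a sulfide.

The single change between the two reactions lies in the aryl group on S2: a phenyl ring with a cyano group in the 4-cyanophenyl member, a phenyl ring with a nitro group in the 3-nitrophenyl member. Each left-hand side is one molecule. In it S2 carries a formal positive charge and is bonded to the aryl ring, to C6 and to C3. C6 is a methylene carbon with a formal negative charge, and C3 is the quaternary carbon of a tert-butyl group, with C8, which bears H8, as one of its three methyl carbons. Each right-hand side is two molecules: a sulfide, in which S2 links the aryl ring to a methyl group made up of C6 with the former H8 on it, and an alkene, in which C3 and C8 are doubly bonded and C3 bears two methyl groups. In both members H8-C6 is a new bond, H8-C8 and C3-S2 are gone, and C8-C3 rises to a double bond. S2 and C6 carry no formal charge on the right-hand side. The aryl group stands directly on S2, an atom whose bonds change, on both sides of each reaction, and on the right-hand side it belongs to the sulfide. Within the ring, the cyano group sits on the carbon para to the one bonded to S2, the nitro group on the carbon meta to it, so neither substituent stands on or next to an atom whose bonds change.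

Both reaction energies are defined alike: the difference between the separate, relaxed molecules of the two sides, with the left-hand side subtracted; the reaction energies compared are electronic ones, from the single level B3LYP-D3(BJ)/def2-SVP; lower means further towards the negative; at 1.0 kcal/mol or less apart, two reaction energies are too close to call; the same structures, those optimised in the gas phase, are used in both media. In the gas phase, -34.2 kcal/mol is computed as the reaction energy of the 4-cyanophenyl member, -34.0 kcal/mol as that of the 3-nitrophenyl member; with a difference of 0.2 kcal/mol no lower member is named. The 4-cyanophenyl member's reaction energy in a conductor-like polarizable continuum model of acetonitrile amounts to -35.0 kcal/mol, the 3-nitrophenyl member's to -33.9 kcal/mol, so that the 4-cyanophenyl member lies 1.1 kcal/mol lower. Run the 3-nitrophenyl member's reaction forwards and the 4-cyanophenyl member's backwards, on paper: the energy of that exchange is the 3-nitrophenyl member's reaction energy less the 4-cyanophenyl member's. Between the gas phase and the conductor-like model of acetonitrile the shifts in reaction energy are -0.8 kcal/mol for the 4-cyanophenyl member, +0.1 kcal/mol for the 3-nitrophenyl member; the difference was +0.2 kcal/mol and becomes +1.1 kcal/mol: a change of 0.9 kcal/mol. For this class the count runs over 45 pairs, which draw on 38 reactions: this change of medium shifts a reaction energy by 0.8 kcal/mol and the difference within a pair by 0.5 kcal/mol, median sizes; in eight pairs out of ten the difference changes by at most 1.0 kcal/mol; of 33 pairs with a lower member in the gas phase, that member is still the lower in the conductor-like model of acetonitrile in 32, the other one in none, and the call is too close in 1; this pair was itself counted for the class. In the case of one more pair from this class, estimate the difference in the conductor-like model of acetonitrile by the one in the gas phase; eight times out of ten the two lie within 1.0 kcal/mol; in 32 of the 33 ranked pairs the lower member stays the same; for a single reaction energy the median shift is 0.8 kcal/mol: above a difference's 0.5 kcal/mol, yet under twice that; the accuracy of the continuum model is not what these counts test. This pair: a change of 0.9 kcal/mol in the difference, within the 1.0 kcal/mol that covers eight pairs in ten; and a ranking is possible in the conductor-like model of acetonitrile (the 4-cyanophenyl member lower) but not in the gas phase.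

How often such an estimate holds was counted on some computed cases of the class; for further cases it may hold less often.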